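How high is the barrier for turning this amide from one arrangement into the other? Here is the molecule: `[O:5]=[C:3]([NH:1][c:6]1[cH:4]n(nc1C(N)=O)C)[c:7]1cccc(c1)-c1ccnc(NCC2CC2)c1`. The moving part is C3-N1, the bond joining the carbonyl carbon to the amide nitrogen. No bond forms or breaks: this is a turn around the bond from carbon to nitrogen in an N-aryl amide. The benzoyl ring, attached through C7, carries a pyridine with a cyclopropylmethylamino group, and the pyrazole, attached through C6, carries a methyl on nitrogen and a primary carboxamide beside C6. The origin of the energies and geometries is a neural network potential, OrbMol v2. At the start H1 stands on the side of O5, and at the end C6 does.

The forecaster read the start as the unusual arrangement of this secondary amide, with C6 pressed against the benzoyl ring, and the end as the ordinary one. The end was judged clearly more stable, with the clash between the rings gone and both rings free to lie closer to the amide plane. The forecaster also saw H1 pointing at the neighbouring carboxamide, where it could form an internal hydrogen bond to that group's oxygen, while the ring hydrogen on C4 made a weak contact with O5. An isolated anilide served as the baseline for the gap between the forms, and the internal hydrogen bond was added on top for the gas phase. At the transition state, the forecaster pictured the lone pair of N1 leaving the carbonyl and N1 going pyramidal, with the electron-rich pyrazole competing weakly for that pair, which meant somewhat less resonance lost than in an alkyl amide. The barrier was worked out from the stable form, by taking the climb from the end and subtracting the gap. The forecaster pictured C3-N1 stretching toward a single bond.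

The measure is gas-phase electronic energy, from the first minimum, save where noted. The calculation gave a saddle point 13.4 kcal/mol above the start in electronic energy. The barrier rests on a single initial conformer. For the barrier in electronic energy the forecast was 13.0 kcal/mol, 0.4 kcal/mol too low. The same path carries a barrier of 12.5 kcal/mol in free energy at 298 K, low modes after Grimme and a barrier of 18.9 kcal/mol in electronic energy for the way back. Counted from the start, the final form is 5.5 kcal/mol lower in electronic energy. In free energy at 298 K, end minus start is -6.3 kcal/mol. The forecast of -7.0 kcal/mol for the end minus the start in electronic energy came out 1.5 kcal/mol too low. The potential was trained to match ωB97M-V in def2-TZVPD.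

Turn now to the shape along the path. C3-N1 measures 1.44 Å at the saddle point, against 1.37 Å at the start and 1.36 Å at the end. For the axis at the saddle point the guess, 1.44 Å, equals what was computed. At the start the sum of the three bond angles at N1 is 360°, at the transition state about 340°, at the end 360°. At the transition state H1 and C6 straddle the carbonyl plane and lean toward O5. The torsion O5-C3-N1-H1 reads 67° at the saddle point, against about 15° at the start and about 175° at the end. At the start the torsion O5-C3-N1-C6 is about -165°, at the saddle point -62°, at the end about 0°. C6-N1 turns as well on the way. The departure from flat about C6-N1 reads about 35° at the saddle point, against about 30° at the start and about 0° at the end. The group joined through C3-C7 turns as well. C3-C7 comes to 1.49 Å at the saddle point, against 1.50 Å at the start and 1.50 Å at the end. Just one of the two ways over the top was computed.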